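Which bonds change in `CC(=O)[N-:4][N+:6](C)=[CH2:7].COC[C:3]#[CH:9]>>COC[C:3]1=[CH:9][CH2:7][N:6](C)[N:4]1C(C)=O`, and what do two kinds of calculation say about its barrier?

Two bonds have to form, C7-C9 and N4-C3. Two existing bonds stay in place with a reduced order: C7-N6 drops to a single bond, and C9-C3 goes from a triple bond to a double bond.

As drawn, from left to right, this step is a 1,3-dipolar cycloaddition of an azomethine imine to an alkyne.

Now let us look at each molecule in turn. The left-hand molecule holds a chain of three atoms, C7, N6 and N4. C7 is a methylene end, joined by a double bond to N6. N6 carries a formal positive charge and a methyl group. N4 carries a formal negative charge and is bonded to N6 and to the carbonyl carbon of an acetyl group. The two charges sit on neighbouring nitrogens, and the molecule is neutral overall.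

The right-hand molecule is a terminal alkyne. C9 is its end carbon and bears one hydrogen. C3 is its inner carbon and bears a methoxymethyl group.

The two ends of the chain, C7 and N4, are the atoms that bond to the alkyne: C7 joins the hydrogen-bearing C9, and N4 joins C3, the carbon with the methoxymethyl group.

The product holds one new five-membered ring, with three carbons and two neighbouring nitrogens. The formal charges are gone. C7 is now a ring methylene, N6 bears its methyl group as a neutral nitrogen, and N4 bears the acetyl group. C9 and C3 are the two ends of the ring's double bond, with their hydrogen and methoxymethyl group.

Geometries from B3LYP-D3(BJ)/def2-SVP; on them electronic energies in the gas phase, barriers from the separated molecules. 14.2 kcal/mol at B3LYP/def2-SVP, 6.6 kcal/mol at B3LYP-D3(BJ)/def2-SVP: this step's barrier moves by -7.6 kcal/mol between the two. Among the 53 steps of its class computed alike the median move is -7.6 kcal/mol; between -9.3 kcal/mol and -6.8 kcal/mol lie eight of ten: this step lies inside that span. A next step of this class computed alike: its barrier at B3LYP/def2-SVP plus the class's median, give or take 1.7 kcal/mol, is what to expect at B3LYP-D3(BJ)/def2-SVP: it held in eight of ten or more of these steps. For this step the sum is 6.6 kcal/mol and the barrier at B3LYP-D3(BJ)/def2-SVP 6.6 kcal/mol: 0.0 kcal/mol apart, within the allowance.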